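A forecaster saw the drawing of this step and the bonds that change, and none of its numbers: `C1CC1[N+:4]#[C-:9].CS[c:3]1[n:7][n:1][c:2](SC)[n:8][n:11]1>>CS[C@@:3]12/[C:9](=[N:4]\C3CC3)[C@@:2](SC)([N:1]=[N:7]1)[N:8]=[N:11]2`. As drawn, from left to right, this step is a [4+1] cycloaddition of an isocyanide to a 1,2,4,5-tetrazine. Partner A is `[C-:9]#[N+:4]C1CC1`, which bears N4 and C9, and partner B is `CS[c:3]1[n:7][n:1][c:2](SC)[n:8][n:11]1`, which bears N1, C2, C3, N7, N8 and N11.

The drawing settles a good deal. C9 is the terminal carbon of the isocyanide and is joined to N4, which bears the cyclopropyl group. C2 and C3 stand opposite each other in the six-membered ring of partner B, and each bears a methylthio group. Two bonds form, C9-C3 and C9-C2, and C9 ends up bridging the two ring carbons. N1-N7 and N11-N8 rise to double bonds, and N4-C9 drops from a triple bond to a double bond. The drawing leaves open how long the forming bonds are at the saddle point, how far they have come there, and how high the climb is.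

The forecaster reasoned that C9 could not use its lone pair and its empty orbital equally at once. It expected attack to begin with donation from C9 into the ring at one carbon. That would make C9-C2 the shorter forming bond and leave C9-C3 the longer one. The forecaster judged the ring a good acceptor, and that should lower the barrier. It reasoned that the methylthio groups would make the ring a poorer acceptor and raise the barrier. It thought the cost of forming the bicyclic product should be repaid by the two new carbon-carbon bonds. It reasoned that bond formation would be advanced while the ring would still be short of its product form, so it expected a central transition state.

What has to be known first is the geometry. How long is the bond to C3 at the saddle point? The optimised structure has C9-C3 measuring 1.89 Å at the transition state. The forecast of 2.50 Å for C9-C3 came out 0.61 Å too long. And the bond to C2? The same structure has C9-C2 measuring 2.10 Å. The forecast of 2.15 Å for C9-C2 came out 0.05 Å too long, which counts as a hit. How much further do these two bonds have to go? The product has C9-C3 measuring 1.61 Å at the product end of the path and C9-C2 measuring 1.59 Å.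

A length is one measure, and a second one is needed. The bond orders are of Wiberg's kind, in the IAO basis and the charges are IAO charges, at B3LYP-D3(BJ)/def2-SVP. On that measure the saddle point has a bond order of 0.48 for C9-C3 at the transition state and a bond order of 0.34 for C9-C2. The ring shows a bond order of 1.59 for N1-N7 and a bond order of 1.63 for N11-N8. How far along the way does that put the new bonds? C9-C3 has covered 59% of the way to its product bond order, and C9-C2 has covered 40% of the way to its product bond order. On average the two forming bonds stand at 50% of their change in bond order. The blind forecast that the transition state would be central holds: the saddle point is central. The path has a single stage.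

Does charge move between the partners at that point? Partner A has given up 0.23 e of charge at the transition state, and partner B has taken up 0.23 e of charge at the transition state. Which pair of frontier orbitals lies closer? The gap from the HOMO of partner B to the LUMO of partner A at B3LYP-D3(BJ)/def2-SVP, 6.8 eV, is larger than the gap from the HOMO of partner A to the LUMO of partner B at B3LYP-D3(BJ)/def2-SVP, 5.2 eV.

What remains is the price of reaching this structure. Unless something else is named, barriers are counted from the complex of the two partners and given in electronic energy, in the gas phase, at ωB97M-V/def2-TZVP//B3LYP-D3(BJ)/def2-SVP. Where does the cost sit? The electronic distortion energy of partner B at B3LYP-D3(BJ)/def2-SVP in the gas phase, 32.3 kcal/mol, is larger than that of partner A, 1.0 kcal/mol. The 1.0 kcal/mol of electronic energy to distort partner A, the 32.3 kcal/mol of electronic energy to distort partner B and the electronic interaction energy of -18.6 kcal/mol between them add up to the barrier of 14.7 kcal/mol in electronic energy above the separated molecules at B3LYP-D3(BJ)/def2-SVP in the gas phase. The count from the complex comes to a barrier of 24.4 kcal/mol at B3LYP-D3(BJ)/def2-SVP in the gas phase, in electronic energy, above the complex of the two partners. Keep basis-set superposition in mind: with a double-zeta basis, partners that sit close use each other's basis functions, so the complex and the saddle point both come out a few kcal/mol too low relative to the separated molecules. For the step as a whole the calculation gives a reaction energy of 9.9 kcal/mol at ωB97M-V/def2-TZVP//B3LYP-D3(BJ)/def2-SVP in the gas phase, in electronic energy, between the minima at the two ends of the path. One question is left: how high is the climb from the complex? It stands at a barrier of 25.2 kcal/mol at ωB97M-V/def2-TZVP//B3LYP-D3(BJ)/def2-SVP in the gas phase, in electronic energy, above the complex of the two partners. The blind forecast of 19.0 kcal/mol for the barrier in electronic energy above the complex of the two partners at ωB97M-V/def2-TZVP//B3LYP-D3(BJ)/def2-SVP in the gas phase came out 6.2 kcal/mol too low.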